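`CO[C:5](=[CH2:2])/[CH:9]=[CH:6]/c1ccccc1.N#C[C:8]#[CH:4]`

The bonds change in a ring of six atoms at the saddle point, C2, C5, C9, C6, C4 and C8, and the step that builds this ring is `CO[C:5](=[CH2:2])/[CH:9]=[CH:6]/c1ccccc1.N#C[C:8]#[CH:4]>>CO[C:5]1=[CH:9][C@@H:6](c2ccccc2)[CH:4]=[C:8](C#N)[CH2:2]1`. As drawn, from left to right, this step is a Diels-Alder reaction with an alkyne as the dienophile.

I read it the way I read any scheme. In the left partner, C5 carries the methoxy group, C2 is the methylene end and C6 carries the phenyl ring. In the right partner, C8 carries the cyano group and C4 is the alkyne carbon with its hydrogen. Two new bonds form, C2-C8 and C6-C4. C5-C9 rises to a double bond. C2-C5 drops to a single bond. C9-C6 drops to a single bond as well. C8-C4 is drawn triple on the left and double on the right.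

A barrier I read in a paper comes with a level attached. Here the saddle point and the minima on both sides were optimised at B3LYP-D3(BJ)/def2-SVP. Every other level is a single point on those same structures. How high is the barrier at the geometry's own level? What happens to that number at each of the others? Unless something else is named, an energy here is an electronic energy at B3LYP-D3(BJ)/def2-SVP in the gas phase and a barrier is counted from the separated molecules.

Changing the basis set alone, with B3LYP-D3(BJ)/def2-SVP as the reference, B3LYP-D3(BJ)/def2-TZVP//B3LYP-D3(BJ)/def2-SVP gives a barrier, counted from the separated molecules, that is 1.9 kcal/mol higher, in electronic energy in the gas phase. Next in line is another functional on that same basis set, and with B3LYP-D3(BJ)/def2-SVP as the reference, PBE0-D3(BJ)/def2-TZVP//B3LYP-D3(BJ)/def2-SVP moves the barrier, counted from the separated molecules, by no more than 0.9 kcal/mol, in electronic energy in the gas phase: the two values count as about the same. Two more single points use a third functional. With the first of its two basis sets, with B3LYP-D3(BJ)/def2-SVP as the reference, ωB97X-D/6-311+G(d,p)//B3LYP-D3(BJ)/def2-SVP gives a barrier, counted from the separated molecules, that is 4.8 kcal/mol higher, in electronic energy in the gas phase. With its other basis set, with B3LYP-D3(BJ)/def2-SVP as the reference, ωB97X-D/def2-SVP//B3LYP-D3(BJ)/def2-SVP gives a barrier, counted from the separated molecules, that is 3.9 kcal/mol higher, in electronic energy in the gas phase.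

Now the heights themselves, the figures that go into a talk. Level after level on the same structures (the saddle point and the minima on both sides, from B3LYP-D3(BJ)/def2-SVP), the barrier in electronic energy above the separated molecules in the gas phase reads 15.1 kcal/mol at B3LYP-D3(BJ)/def2-SVP, 17.0 kcal/mol at B3LYP-D3(BJ)/def2-TZVP, 14.2 kcal/mol at PBE0-D3(BJ)/def2-TZVP, 19.9 kcal/mol at ωB97X-D/6-311+G(d,p) and 19.0 kcal/mol at ωB97X-D/def2-SVP.

The step as a whole comes next, from the two starting molecules to the six-membered ring of the product. The starting figure is a reaction energy of -63.0 kcal/mol at B3LYP-D3(BJ)/def2-SVP in the gas phase, in electronic energy, between the separate, relaxed molecules of the two sides. With the basis set changed, the step comes to a reaction energy of -57.1 kcal/mol at B3LYP-D3(BJ)/def2-TZVP//B3LYP-D3(BJ)/def2-SVP in the gas phase, in electronic energy, between the separate, relaxed molecules of the two sides. The second functional brings a reaction energy of -68.7 kcal/mol at PBE0-D3(BJ)/def2-TZVP//B3LYP-D3(BJ)/def2-SVP in the gas phase, in electronic energy, between the separate, relaxed molecules of the two sides. The third functional gives a reaction energy of -66.3 kcal/mol at ωB97X-D/6-311+G(d,p)//B3LYP-D3(BJ)/def2-SVP in the gas phase, in electronic energy, between the separate, relaxed molecules of the two sides. Its other basis set gives a reaction energy of -71.3 kcal/mol at ωB97X-D/def2-SVP//B3LYP-D3(BJ)/def2-SVP in the gas phase, in electronic energy, between the separate, relaxed molecules of the two sides.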